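`CC(C)C[C:3]#[C:1][CH2:9][O:5][CH:7]=[CH2:6]`

Notes for later. The ring of atoms in which the bonds change has six members at the saddle point: C3, C1, C9, O5, C7 and C6, in that order around it, with C6 and C3 as the pair that closes it. The step as drawn is `CC(C)C[C:3]#[C:1][CH2:9][O:5][CH:7]=[CH2:6]>>CC(C)C[C:3]([CH2:6][CH:7]=[O:5])=[C:1]=[CH2:9]`. As drawn, from left to right, this step is a propargyl Claisen-type [3,3]-sigmatropic rearrangement to an allene.

Reactant, atom by atom. O5 is an ether oxygen, bonded to C7 of a vinyl group and to the methylene carbon C9. In the vinyl group, C7 carries one hydrogen and C6 is the terminal methylene. C9 carries two hydrogens and is bonded to C1 of an internal alkyne, with C1 triple-bonded to C3.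

Now the changes, read off the two structures. C6-C3 forms: the terminal methylene of the vinyl group ends up attached to the alkyne carbon that bears the isobutyl group. O5-C9 breaks. Those are the one bond made and the one bond lost. Four other bonds change order. C7-O5 rises to a double bond, which gives the aldehyde carbonyl, and C6-C7 drops to a single bond. C9-C1 rises to a double bond and C1-C3 drops from a triple to a double bond, and these two make up the allene, with C1 at its centre.

Product, same walk. C9 is the terminal methylene of the allene and still has its two hydrogens. C3 has three carbon neighbours: C1, C6 and the methylene of the isobutyl group. C6 is a methylene between C3 and the aldehyde carbon C7, and O5 is bonded to C7 alone. Following the oxygen is a quick check: it has two carbon neighbours in the reactant, C7 and C9, and one in the product, C7. The vinyl part and the alkyne part are linked through O5 in the reactant and through the carbon-carbon bond C6-C3 in the product.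

What the reacting atoms bear: apart from hydrogens, the one substituent on the six is that isobutyl group on C3. The carbon attached to C3 is a methylene, and the next carbon along is the branch point, which carries two methyl groups. C1, C9, O5, C7 and C6 have only hydrogens and their neighbours among the six.

A bond's progress is the share made of its change in Wiberg bond order from end to end of the path; the energies, electronic, in the gas phase, at B3LYP-D3(BJ)/def2-SVP, count from the minimum at the reactant end of the path. 27.6 kcal/mol up to the saddle point, -20.6 kcal/mol from end to end of the path. The saddle point has C6-C3 at 2.24 Å (bond order 0.32) and O5-C9 at 1.84 Å (bond order 0.49). The 120 steps of its class, computed alike, have a median of 38% for how far the two forming and breaking bonds have come at the saddle point, and eight of ten lie between 32% and 41%; here it is 40% on the mean: this step lies at the upper edge of that span. These steps split at their median reaction energy, -24.9 kcal/mol: the more downhill half has its saddle points at a median of 37%, the other half at 40%: in this class the bonds have come less far at the saddle points of the more downhill steps; this step is of the less downhill half. Three classes, computed alike and ordered by their median reaction energies, each with that median and, behind it, the median of how far the bonds have come at its saddle points: an allylboration of an aldehyde, 67 steps: -36.4 kcal/mol, 38%; this step's class, 120 steps: -24.9 kcal/mol, 38%; a [2+2] cycloreversion of a beta-lactone to a ketene and a carbonyl compound, 143 steps: +25.4 kcal/mol, 62%.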